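What could the forecaster see, and what was hidden from it? It saw the drawn structures, the reactant `C[C:2](C)(C)[N:4](O)[C:6](N)=[O:9]` and the product `C[C:2](C)(C)[O:9]/[C:6](N)=[N:4]/O`, the bonds that change, and the level and medium. It saw no number of the calculation.

What do the drawings alone say? In the reactant, C2 bears three methyl groups and is bonded to N4; N4 also bears a hydroxyl group and is bonded to C6, which carries an amino group and a double bond to O9. In the product, C2 sits on O9. So C2-N4 breaks and C2-O9 forms. N4-C6 rises to a double bond, and C6-O9 drops to a single bond. The four reacting atoms C2, N4, C6 and O9 make a ring of four at the transition state.

How high should the barrier be? The forecaster reasoned that a shift of an alkyl group within a ring of four atoms would be costly. It reasoned that the tertiary carbon would flatten toward a cation-like centre as its bond to nitrogen stretched. The hydroxyl and amino groups were expected to spread the negative charge over the nitrogen, carbon and oxygen unit, which should take something off the cost; crediting the spreading to those groups was probably a mistake, as it comes from the unit's own resonance. How long should the two partial bonds be? The forecaster thought that both would be long and alike, with the breaking bond expected to be somewhat the longer. Where should the saddle point stand? The forecaster judged that an even bridging of the alkyl group between nitrogen and oxygen would keep the transition state central.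

What has to be known about the geometry? At the saddle point the calculation gives 2.36 Å for C2-O9 and 2.51 Å for C2-N4 at the transition state. Lengths alone do not tell how much bonding is left, and a definition is needed for that: bond orders are Wiberg bond orders in the IAO basis and charges are IAO charges, at B3LYP-D3(BJ)/def2-SVP on the data set's geometries. The calculation then gives C2-N4 with a bond order of 0.21 at the transition state and C2-O9 with a bond order of 0.25. The other two sides of the ring show N4-C6 with a bond order of 1.39 and C6-O9 with a bond order of 1.36. How far has each bond to C2 come? By the calculation, C2-N4 stands at 78% of its change in bond order, and C2-O9 stands at 29% of its change in bond order. On the comparison of the two: C2-N4 is further along than C2-O9 at the transition state. For the pair, the two forming and breaking bonds have made 53% of their change in bond order on average at the transition state. Is charge separated? The calculation finds a charge of 0.29 e on C2, a charge of -0.33 e on N4 and a charge of -0.56 e on O9.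

Before any energy, what convention holds? Here the level is B3LYP-D3/TZVP in the gas phase and the energies are given in electronic energy, unless something else is named; a barrier is counted from the reactant as the data set optimised it on its own. The energies are the RGD1 data set's own, at B3LYP-D3/TZVP; the set assigned the saddle point to this reaction with a trained classifier and reports no path followed from it at a DFT level; bond orders and charges are ours, at B3LYP-D3(BJ)/def2-SVP on the data set's geometries. For the forward step the calculation gives a barrier of 61.0 kcal/mol in electronic energy at B3LYP-D3/TZVP in the gas phase (above the reactant as the data set optimised it on its own). Between the two sides it gives a reaction energy of 14.7 kcal/mol in electronic energy at B3LYP-D3/TZVP in the gas phase (between the molecules of the two sides, each as the data set optimised it on its own). For the way back it gives a reverse barrier of 46.3 kcal/mol in electronic energy at B3LYP-D3/TZVP in the gas phase (above the product as the data set optimised it on its own).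

Now the verdicts, item by item. On the height: the blind forecast of 45.0 kcal/mol for the barrier in electronic energy at B3LYP-D3/TZVP in the gas phase (above the reactant as the data set optimised it on its own) came out 16.0 kcal/mol too low. On the forming bond: the blind forecast of 2.15 Å for C2-O9 at the transition state came out 0.21 Å too short. On the breaking bond: the forecast of 2.25 Å for C2-N4 came out 0.26 Å too short. On the position of the saddle point: the blind forecast that the transition state would be central holds: the saddle point is central.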